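Here is the structure: `CC(C)C1=C[C@H]2C[C@]3(C=O)[C@@H]4CC[C@@H](C)[C@H]4C[C@@]2(/C=N/[O:4][C@@H:3]2[O:2][CH2:7][CH2:1][CH2:5][CH2:6]2)[C@]13C(=O)O`. A student asks: how high is the barrier for the ring at the far end of this molecule to move? Start at the isopropyl group, which sits on a ring carbon of the fused carbocyclic skeleton. That carbon is bonded to the carbon holding the carboxylic acid, whose neighbours hold the aldehyde and the oxime arm. Follow the arm outward: an imine carbon, double-bonded to a nitrogen, and that nitrogen bonded to O4. O4 is bonded to C3, the acetal carbon, which also holds O2. From there the ring runs C3-C6-C5-C1-C7-O2, and O2 returns to C3. These atoms are the moving part. What happens here is a tetrahydropyran ring leaving its chair. A chair stands at the start and a twist-boat at the end. In the chair, O4 on C3 is axial. The path starts from this chair, which need not be the lower one. Both energies and geometries were obtained with OrbMol v2 (a neural network potential).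

The forecaster began from cyclohexane, taking its cost of leaving the chair and its twist-boat as the baseline for this cyclic ether. It weighed O2 against a methylene and judged that the shorter carbon–oxygen bonds and the missing hydrogens relieved some eclipsing while tightening the ring a little. The decisive feature, in its view, was the acetal centre C3, where a lone pair on O2 lay antiperiplanar to the C3-O4 bond and the exocyclic oxygen held a gauche arrangement. It reasoned that the half-chair-like passage weakened this overlap by flattening the torsions around C3 and O2, which pushed the barrier a little above the parent value. It allowed the twist-boat to recover part of that overlap, though not all, leaving that end slightly above the value for cyclohexane. It saw little relief in moving O4 from its place, and it judged that the oxime-bearing skeleton swung freely beyond the imine link and added only minor dispersion contact. The unsubstituted carbons C6, C5, C1 and C7 counted in its reckoning only as torsional strain, and it settled on a barrier just above the cyclohexane figure.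

Now the calculation. Counting starts at the first minimum, with gas-phase electronic energy, save where noted. The answer to the question is a 10.6 kcal/mol barrier in electronic energy. The barrier is that of a single initial conformer. The guess for the barrier in electronic energy, 10.8 kcal/mol, was 0.2 kcal/mol too high. Alongside it stands 10.2 kcal/mol as the free energy of activation at 298 K (low modes treated after Grimme). The step ends 7.3 kcal/mol above its start in electronic energy. On the end minus the start in electronic energy the forecaster said 5.9 kcal/mol, which is 1.4 kcal/mol too low. In free energy at 298 K, the end minus the start is 6.1 kcal/mol. The twist-boat holds a barrier of 3.3 kcal/mol in electronic energy for the way back. The potential imitates ωB97M-V with def2-TZVPD. At the transition state the ring's puckering amplitude comes to 0.59 Å; it is 0.56 Å in the chair and 0.75 Å in the twist-boat. The opposite chair lies beyond this step and was not computed.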